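`C1CCC(=[S:9])C1.C[C:1](=[O:2])[O:7][OH:5]`

On one side stands a five-membered carbon ring in which one ring carbon is doubly bonded to sulfur, S9. On the other side, a methyl group stands on carbon C1, which also holds O2 by a double bond and O7 by a single bond; O7 is joined to O5, and O5 carries H5. As drawn, the reaction is `C1CCC(=[S:9])C1.C[C:1](=[O:2])[O:7][OH:5]>>C1CCC(=[S:9]=[O:5])C1.C[C:1]([OH:2])=[O:7]`. As drawn, from left to right, this step is an oxidation of a thiocarbonyl compound at sulfur to a sulfine (a thiocarbonyl oxide) by a peracid. Two bonds form, S9-O5 and H5-O2, and two break, O5-H5 and O5-O7. In the same step, C1-O2 drops to a single bond and O7-C1 rises to a double bond.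

The saddle point and the minima on both sides were optimised at B3LYP-D3(BJ)/def2-SVP in gas phase; every other level named below is a single point on those geometries. How high is the saddle point above the two starting molecules, and what does each of the other levels give for it? How far does each single point stand from the geometry's own level?

Unless something else is named, an energy here is an electronic energy at B3LYP-D3(BJ)/def2-SVP in the gas phase, and a barrier is counted from the separated molecules. The reference for all that comes is a barrier in electronic energy above the separated molecules at B3LYP-D3(BJ)/def2-SVP in the gas phase that comes to 5.1 kcal/mol. A first single point, on the same basis set, yields a barrier in electronic energy above the separated molecules at B3LYP/def2-SVP//B3LYP-D3(BJ)/def2-SVP in the gas phase that comes to 8.2 kcal/mol. A change of basis set alone brings a barrier in electronic energy above the separated molecules at B3LYP-D3(BJ)/6-31G(d)//B3LYP-D3(BJ)/def2-SVP in the gas phase that comes to 5.7 kcal/mol. A new name on the original basis set gives a barrier in electronic energy above the separated molecules at PBE0-D3(BJ)/def2-SVP//B3LYP-D3(BJ)/def2-SVP in the gas phase that comes to 9.0 kcal/mol. The next single point, on the second basis set, carries a barrier in electronic energy above the separated molecules at M06-2X/6-31G(d)//B3LYP-D3(BJ)/def2-SVP in the gas phase that comes to 19.4 kcal/mol. The last one, with a third basis set, gives a barrier in electronic energy above the separated molecules at ωB97X-D/6-311+G(d,p)//B3LYP-D3(BJ)/def2-SVP in the gas phase that comes to 13.4 kcal/mol.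

Now the reaction energies, with the levels in the same sequence. The series opens with a reaction energy of -36.6 kcal/mol in electronic energy between the separate, relaxed molecules of the two sides at B3LYP-D3(BJ)/def2-SVP in the gas phase. Next comes a reaction energy of -36.1 kcal/mol in electronic energy between the separate, relaxed molecules of the two sides at B3LYP/def2-SVP//B3LYP-D3(BJ)/def2-SVP in the gas phase, and then a reaction energy of -34.8 kcal/mol in electronic energy between the separate, relaxed molecules of the two sides at B3LYP-D3(BJ)/6-31G(d)//B3LYP-D3(BJ)/def2-SVP in the gas phase. The fourth entry is a reaction energy of -37.6 kcal/mol in electronic energy between the separate, relaxed molecules of the two sides at PBE0-D3(BJ)/def2-SVP//B3LYP-D3(BJ)/def2-SVP in the gas phase. The fifth is a reaction energy of -33.9 kcal/mol in electronic energy between the separate, relaxed molecules of the two sides at M06-2X/6-31G(d)//B3LYP-D3(BJ)/def2-SVP in the gas phase, and the sixth is a reaction energy of -39.0 kcal/mol in electronic energy between the separate, relaxed molecules of the two sides at ωB97X-D/6-311+G(d,p)//B3LYP-D3(BJ)/def2-SVP in the gas phase.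

There remains the distance of each single point from the geometry's own level, back at the saddle point. With the basis set kept, going from B3LYP-D3(BJ)/def2-SVP to B3LYP/def2-SVP//B3LYP-D3(BJ)/def2-SVP, in electronic energy in the gas phase, raises the barrier, counted from the separated molecules, by 3.1 kcal/mol. With only the basis set changed, going from B3LYP-D3(BJ)/def2-SVP to B3LYP-D3(BJ)/6-31G(d)//B3LYP-D3(BJ)/def2-SVP, in electronic energy in the gas phase, moves the barrier, counted from the separated molecules, by 0.6 kcal/mol, which counts as about the same. With the basis set kept once again, going from B3LYP-D3(BJ)/def2-SVP to PBE0-D3(BJ)/def2-SVP//B3LYP-D3(BJ)/def2-SVP, in electronic energy in the gas phase, raises the barrier, counted from the separated molecules, by 3.9 kcal/mol. Where both parts of the level's name change, going from B3LYP-D3(BJ)/def2-SVP to M06-2X/6-31G(d)//B3LYP-D3(BJ)/def2-SVP, in electronic energy in the gas phase, raises the barrier, counted from the separated molecules, by 14.3 kcal/mol. For the last single point, where both parts change as well, going from B3LYP-D3(BJ)/def2-SVP to ωB97X-D/6-311+G(d,p)//B3LYP-D3(BJ)/def2-SVP, in electronic energy in the gas phase, raises the barrier, counted from the separated molecules, by 8.3 kcal/mol. Outside that comparison, ωB97M-V/def2-TZVP, which benchmarks usually find more accurate, gives this step a reaction energy of -48.2 kcal/mol on the same geometries.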